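Consider the exchange `[H]/N=[CH:9]\C.C=[CH:8][N:7](N)N>>[H]/N=[C:9](\C)[N:7](N)N.C=[CH2:8]`, in which an imine and a vinyl-substituted nitrogen compound swap a hydrogen atom for an amino-type group. Bond orders (Wiberg, IAO basis) and IAO charges are ours, at B3LYP-D3(BJ)/def2-SVP on the geometries of the RGD1 data set. The saddle point and the energies are that set's own: electronic energies at B3LYP-D3/TZVP in the gas phase, each side as the set optimised it, each molecule on its own. The set assigned the saddle point to this reaction with a trained classifier, and it reports no path followed from it at a DFT level. How high is the barrier, and what is the reaction energy?

Which bonds change? In the reactants, C9 of the imine carries H9, and N7 is bonded to the vinyl carbon C8. In the products, C9 carries N7, and C8 carries the former H9, which leaves ethene as the second molecule. Two bonds form, H9-C8 and C9-N7. Two bonds break, C9-H9 and N7-C8.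

What shape does the saddle point have? The reacting atoms H9, C8, N7 and C9 form a ring of four atoms, each bonded to its two neighbours in either the reactants or the products. The optimised structure has lengths of 1.40 Å for H9-C8 and 1.61 Å for C9-N7 and 1.54 Å for C9-H9 and 1.53 Å for N7-C8 at the transition state.

How far has each bond changed in that one picture? On the two forming bonds: H9-C8 has made 47% of its change in bond order, and C9-N7 has made 66% of its change in bond order. On the two breaking bonds: C9-H9 has made 64% of its change in bond order, and N7-C8 has made 26% of its change in bond order.

Which of the four stands apart? At N7, where one bond is exchanged for another, C9-N7 is further along than N7-C8 at the transition state. At C8, H9-C8 is further along than N7-C8 at the transition state. At C9, the bond to nitrogen replaces the bond to hydrogen, and at the transition state, C9-N7 and C9-H9 are about equally far along.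

Where does the saddle point lie between the two sides? Over the whole ring, the four forming and breaking bonds have made 51% of their change in bond order on average at the transition state, and the transition state is central.

How high is the climb? The calculation finds a 71.8 kcal/mol barrier above the separate reactants.

What does the exchange give back? The computed balance is a reaction energy of -6.9 kcal/mol. For the back reaction the same saddle point means a 78.7 kcal/mol reverse barrier above the separate products.

Answer: a barrier of 71.8 kcal/mol above the separate reactants at B3LYP-D3/TZVP; a reaction energy of -6.9 kcal/mol at B3LYP-D3/TZVP.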